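`C[Si:7](C)(C)[C@H:9]1[CH:8]=[CH:4][CH:5]=[C:2]1[N+](=O)[O-]>>C[Si:7](C)(C)[C@@:2]1([N+](=O)[O-])[CH:9]=[CH:8][CH:4]=[CH:5]1`

`C[Si:7](C)(C)[C@@H:9]1[CH:8]=[CH:4][CH:5]=[C:2]1c1ccco1>>C[Si:7](C)(C)[C@:2]1(c2ccco2)[CH:9]=[CH:8][CH:4]=[CH:5]1`

Read from left to right, both reactions drawn here are of one class: each is a [1,5]-sigmatropic shift of a silyl group around a cyclopentadiene ring.

One group separates the two structures: the nitro member carries a nitro group on C2, and the 2-furyl member carries a 2-furyl ring there. Apart from that group, the two reactants are drawn alike. Each is a cyclopentadiene, a five-membered carbon ring with two double bonds, and its one saturated ring carbon bears a trimethylsilyl group and a hydrogen. That saturated carbon is C9, the silicon is Si7, and C2 is the ring neighbour of C9, doubly bonded to C5. In both reactions Si7-C2 forms and Si7-C9 breaks. In the ring, C9-C8 rises to a double bond, C5-C4 rises to a double bond, C2-C5 drops to a single bond and C4-C8 drops to a single bond. The varied group stands on an atom that gains a bond: C2, next to C9, the atom that gives up Si7. Each product is again a cyclopentadiene, with C2 as its saturated ring carbon, bearing both the trimethylsilyl group and the varied group, while C9 is a ring carbon with a hydrogen, doubly bonded to C8.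

Both members' barriers are counted from the reactant at its lowest located minimum; the level and the medium stay the same throughout: B3LYP-D3(BJ)/def2-SVP, in the gas phase; both kinds of energy rest on the geometries computed at B3LYP-D3(BJ)/def2-SVP, and the harmonic frequencies are computed there too; a gap is called only where it is larger than 1.0 kcal/mol; the free energies are for 298.15 K, each molecule taken as an ideal gas at 1 atm.

In electronic energy one finds a barrier of 15.8 kcal/mol for the nitro member and of 17.4 kcal/mol for the 2-furyl member; the gap is 1.6 kcal/mol, and the lower barrier is the nitro member's.

The nitro member comes to a barrier of 16.9 kcal/mol in free energy, the 2-furyl member to one of 18.6 kcal/mol; the nitro member's is the lower by 1.7 kcal/mol.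

The barriers move by +1.1 kcal/mol for the nitro member and by +1.2 kcal/mol for the 2-furyl member between electronic energy and free energy; taken as the 2-furyl member's barrier less the nitro member's, the gap is +1.6 kcal/mol in electronic energy and +1.7 kcal/mol in free energy, a move of 0.1 kcal/mol.

Among 132 counted pairs that 107 reactions of the class form, barriers move by 0.5 kcal/mol in the median, gaps by 0.3 kcal/mol, each taken without its sign; in eight of ten pairs the gap moves by 0.6 kcal/mol at most; 98 of the pairs have a gap that is called in electronic energy: in free energy the order is kept in 93 of these, turned round in none and too close to call in 5; this pair is among those counted.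

When a further pair of the class is taken up, what the gap is in electronic energy serves as the estimate in free energy, and eight of ten stay within 0.6 kcal/mol of that; the barriers themselves move somewhat further: 0.5 kcal/mol in the median against 0.3 kcal/mol, less than twice as far; these numbers are on the change of the kind of energy alone, not on how true the harmonic treatment is.

Here the gap moves by 0.1 kcal/mol, which is within the allowance of 0.6 kcal/mol; the nitro member has the lower barrier in electronic energy and in free energy alike: the order holds.

How often such an estimate holds was counted on some computed cases of the class; for further cases it may hold less often.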